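Two bonds have to form and one has to break in `CC(C)C[C:3]#[CH:5].C[S:2][OH:4]>>CC(C)C[C:3](=[CH2:5])[S@@:2](C)=[O:4]`: C5-H4 and C3-S2 are the new bonds, and O4-H4 is lost. Reading the drawing, C3 is the inner alkyne carbon with the branched alkyl chain on it, C5 is the terminal carbon, and S2 carries a methyl group and O4, with H4 sitting on O4. H4 goes from O4 to C5, and S2 ends up on C3. C5-C3, a triple bond in the alkyne, stands as a double bond in the product, S2-O4 goes from a single to a double bond, and C5 becomes a methylene end. The step drawn here, read from left to right, is a syn addition of a sulfenic acid to an alkyne over five centres, giving the vinyl sulfoxide.

When somebody hands me one number for the barrier of a step like this, which number is it? How high is the saddle point, and how far does that figure move, and in which direction, each time the energy is counted another way? And where does the step end up?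

Energies are given in electronic energy at ωB97M-V/def2-TZVP//B3LYP-D3(BJ)/def2-SVP in the gas phase and a barrier is counted from the separated molecules, unless something else is named. On that footing the step has a barrier that comes to 13.4 kcal/mol in electronic energy above the separated molecules at ωB97M-V/def2-TZVP//B3LYP-D3(BJ)/def2-SVP in the gas phase. That bare figure is my starting point. Zero-point energy is the next thing to count in, and with it the step shows a barrier that comes to 11.7 kcal/mol in electronic energy with zero-point energy above the separated molecules at ωB97M-V/def2-TZVP//B3LYP-D3(BJ)/def2-SVP in the gas phase. Seen as a shift on the same saddle point, going from electronic energy to electronic energy with zero-point energy at B3LYP-D3(BJ)/def2-SVP in the gas phase lowers the barrier, counted from the separated molecules, by 1.7 kcal/mol. Enthalpy comes next, where the step has a barrier that comes to 11.1 kcal/mol in enthalpy above the separated molecules at ωB97M-V/def2-TZVP//B3LYP-D3(BJ)/def2-SVP in the gas phase. As a shift, going from electronic energy to enthalpy at B3LYP-D3(BJ)/def2-SVP in the gas phase lowers the barrier, counted from the separated molecules, by 2.3 kcal/mol.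

The activation quantity that goes into a rate expression is the gap between the saddle point and the starting molecules at a stated temperature and standard state. For this step the calculation arrives at a barrier that comes to 23.8 kcal/mol in free energy (harmonic, 1 atm) above the separated molecules at ωB97M-V/def2-TZVP//B3LYP-D3(BJ)/def2-SVP in the gas phase. Written as a shift, going from electronic energy to free energy (harmonic, 1 atm) at B3LYP-D3(BJ)/def2-SVP in the gas phase raises the barrier, counted from the separated molecules, by 10.4 kcal/mol. The treatment of the low modes is the next switch, and it brings a barrier that comes to 24.5 kcal/mol in free energy (low modes after Grimme, 1 atm) above the separated molecules at ωB97M-V/def2-TZVP//B3LYP-D3(BJ)/def2-SVP in the gas phase. In shift form, going from electronic energy to free energy (low modes after Grimme, 1 atm) at B3LYP-D3(BJ)/def2-SVP in the gas phase raises the barrier, counted from the separated molecules, by 11.1 kcal/mol.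

The final switch is the standard state, which brings a barrier that comes to 21.9 kcal/mol in free energy (harmonic, 1 M) above the separated molecules at ωB97M-V/def2-TZVP//B3LYP-D3(BJ)/def2-SVP in the gas phase. As a shift, going from electronic energy to free energy (harmonic, 1 M) at B3LYP-D3(BJ)/def2-SVP in the gas phase raises the barrier, counted from the separated molecules, by 8.5 kcal/mol. Changing the low modes on top of that, the step has a barrier that comes to 22.6 kcal/mol in free energy (low modes after Grimme, 1 M) above the separated molecules at ωB97M-V/def2-TZVP//B3LYP-D3(BJ)/def2-SVP in the gas phase. Once more as a shift, going from electronic energy to free energy (low modes after Grimme, 1 M) at B3LYP-D3(BJ)/def2-SVP in the gas phase raises the barrier, counted from the separated molecules, by 9.2 kcal/mol.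

That leaves the question of where the step goes. The path has a reaction energy of -16.4 kcal/mol in electronic energy between the minima at the two ends of the path at B3LYP-D3(BJ)/def2-SVP in the gas phase. The same path has a reaction energy of -23.6 kcal/mol in electronic energy between the minima at the two ends of the path at ωB97M-V/def2-TZVP//B3LYP-D3(BJ)/def2-SVP in the gas phase.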